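On the left of `C[N-:6][N+:8]#[C:7]C(F)(F)F.COC[C:3](c1ncco1)=[O:5]>>COC[C@:3]1(c2ncco2)[N:6](C)[N:8]=[C:7](C(F)(F)F)[O:5]1`, the chain of three atoms N6, N8 and C7 carries a methyl group on N6 and a trifluoromethyl group on C7. N6 bears the formal negative charge and N8, in the middle of the chain, the formal positive charge. In the other partner, C3 is a carbonyl carbon, double-bonded to O5. C3 also bears a methoxymethyl group, joined through its methylene carbon, and an oxazole ring, joined through the ring carbon that lies between the ring nitrogen and the ring oxygen. The step drawn here, read from left to right, is a 1,3-dipolar cycloaddition of a nitrile imine to a carbonyl group. Two bonds form, C7-O5 and N6-C3, so a ring closes through C3, N6, N8, C7 and O5. O5-C3 drops to a single bond. C7-N8, drawn triple in `C[N-:6][N+:8]#[C:7]C(F)(F)F`, is drawn double in `COC[C@@:3]1(c2ncco2)[O:5][C:7](C(F)(F)F)=[N:8][N:6]1C`, and the formal charges on N6 and N8 are gone from that drawing. C3 there carries four different groups: O5, N6, the methoxymethyl group and the oxazole ring. The oxazole ring, the methyl group and the trifluoromethyl group all appear unchanged on the right of the arrow.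

The path can now be followed from the reactant end. The setting, unless another is named: electronic energy, B3LYP-D3(BJ)/def2-SVP, the gas phase, with a barrier measured from the complex of the two partners. By bond order is meant the Wiberg bond order in the IAO basis, by charge the IAO charge. The path has a single stage. Where on the path does the transition state lie? The transition state lies at 47% of the stretch of the path in which the bonds change. The bonds to look at there are C7-O5 and N6-C3. 47% of the way along the stretch of the path in which the bonds change, the electronic energy at B3LYP-D3(BJ)/def2-SVP in the gas phase lies 9.7 kcal/mol above the complex of the two partners; C7-O5 measures 2.07 Å (bond order 0.25), N6-C3 measures 2.21 Å (0.25). How high is the barrier? The calculation gives a 9.7 kcal/mol barrier at B3LYP-D3(BJ)/def2-SVP in the gas phase, in electronic energy, above the complex of the two partners. Beside it stands an 11.4 kcal/mol barrier at ωB97M-V/def2-TZVP//B3LYP-D3(BJ)/def2-SVP in the gas phase, in electronic energy, above the complex of the two partners. How far have the two forming bonds come at the transition state? Early or late is judged here by the bond orders: on average the two forming bonds have come 26% of their way at the transition state (early under 40%, late over 60%), which makes it early; the place on the way, in per cent of the stretch, is a second measure.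

The next place to read C7-O5 and N6-C3 lies close to the end of the stretch. 99% of the way along the stretch of the path in which the bonds change, the electronic energy at B3LYP-D3(BJ)/def2-SVP in the gas phase lies 28.0 kcal/mol below the complex of the two partners; C7-O5 measures 1.41 Å (bond order 0.98), N6-C3 measures 1.59 Å (0.88). From the point at 99% of that stretch the energy has 14.0 kcal/mol yet to fall to the minimum at the product end of the path. For the step as a whole, the calculation finds a reaction energy of -42.0 kcal/mol at B3LYP-D3(BJ)/def2-SVP in the gas phase, in electronic energy, between the minima at the two ends of the path. For steps of this kind the more reliable ωB97M-V/def2-TZVP puts the reaction energy about 8 kcal/mol lower than B3LYP-D3(BJ)/def2-SVP does, which would make it about -50 kcal/mol for this step.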